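`CC(C)O[C:7](=[O:1])[CH2:8][Si:3](C)(C)C`

Look first at what sits around the reacting atoms. C7 carries a double bond to O1, a single bond to the isopropoxy oxygen, and a single bond to C8. C8 is a methylene carbon whose other heavy neighbour is Si3. Si3 bears three methyl groups. O1 has C7 as its sole neighbour. The step as drawn is `CC(C)O[C:7](=[O:1])[CH2:8][Si:3](C)(C)C>>CC(C)O[C:7]([O:1][Si:3](C)(C)C)=[CH2:8]`. As drawn, from left to right, this step is a 1,3-shift of a silyl group from carbon to oxygen. Read the two sides against each other: Si3-O1 forms, Si3-C8 breaks, C8-C7 rises to a double bond and C7-O1 drops to a single bond. In the drawn product O1 carries Si3 and C8 is a terminal methylene. The oxygen of the isopropoxy group stays bonded to C7 on both sides, and its isopropyl group is untouched.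

The forecaster reasoned that silicon could expand its coordination. It expected Si3-O1 to change before Si3-C8. The forecaster pictured a nearly complete Si3-O1 bond at the transition state, with Si3-C8 only partly stretched. It argued that this would make the transition state late. It thought that mild heating would be enough for this shift, and it inferred a figure for the barrier from that. The forecaster concluded that the path would run in one continuous stage.

Two conventions first. Unless something else is named, an energy here is an electronic energy at B3LYP-D3(BJ)/def2-SVP in the gas phase, and a barrier is counted from the minimum at the reactant end of the path. The charges are IAO charges and the bond orders are of Wiberg's kind, in the IAO basis.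

How far does Si3 stand from O1 and from C8 on the climb? At 50% of the stretch of the path in which the bonds change the electronic energy at B3LYP-D3(BJ)/def2-SVP in the gas phase is 39.0 kcal/mol above the minimum at the reactant end of the path, with Si3-O1 at 2.01 Å (bond order 0.34), Si3-C8 at 2.25 Å (0.47). Where does the transition state lie? The transition state comes at 58% of the stretch of the path in which the bonds change. The blind forecast that the transition state would be late does not hold: judged by how far the bond changes have come at the transition state, 57% on average (under 40% early, over 60% late), the transition state is central; the per cent of the stretch says where it lies on the way, which is another measure.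

Do Si3-O1 and Si3-C8 change together or one after the other? Si3-O1 reaches half of its change at 53% of the stretch of the path in which the bonds change, and Si3-C8 reaches half of its change at 54% of that stretch. Concerning the sequence, the blind forecast that Si3-O1 would change before Si3-C8 along the path stays open: the calculation does not settle it. As for the shape of the path, the forecast that the path would run in one stage holds: the path has a single stage.

How high is the summit that Si3 must pass? The calculation gives a barrier in electronic energy above the minimum at the reactant end of the path at ωB97M-V/def2-TZVP//B3LYP-D3(BJ)/def2-SVP in the gas phase that comes to 36.2 kcal/mol. Beside it stands a barrier in electronic energy above the minimum at the reactant end of the path at B3LYP-D3(BJ)/def2-SVP in the gas phase that comes to 40.0 kcal/mol. The blind forecast of 28.0 kcal/mol for the barrier in electronic energy above the minimum at the reactant end of the path at B3LYP-D3(BJ)/def2-SVP in the gas phase lies 12.0 kcal/mol under the calculated value.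

What remains of Si3-C8 at the close of the stretch? At 100% of the stretch of the path in which the bonds change the electronic energy at B3LYP-D3(BJ)/def2-SVP in the gas phase is 24.0 kcal/mol above the minimum at the reactant end of the path, with Si3-O1 at 1.76 Å (bond order 0.67), Si3-C8 at 2.82 Å (0.03). The point at 100% of that stretch is not the path's end: its energy stands 15.6 kcal/mol above the minimum at the product end of the path. The calculation finds a reaction energy of 8.4 kcal/mol in electronic energy between the minima at the two ends of the path at B3LYP-D3(BJ)/def2-SVP in the gas phase.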